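`C/[N+:6]([CH2-:2])=[CH:3]/[C:7](C)=O.C/[CH:4]=[CH:1]/C`

Read as drawn, the ylide carries an acetyl group on C3 and a methyl group on N6, C2 is a bare methylene end, and C4 and C1 of the alkene bear one methyl group each: `C/[N+:6]([CH2-:2])=[CH:3]/[C:7](C)=O.C/[CH:4]=[CH:1]/C>>C[N:6]1[CH2:2][C@@H:1](C)[C@H:4](C)[C@H:3]1[C:7](C)=O`. N6 carries the formal positive charge and C2 the formal negative one. C3-C4 and C2-C1 form, and C4-C1 and N6-C3 each drop to a single bond. The product is a five-membered ring holding one nitrogen atom.

The step drawn here, read from left to right, is a 1,3-dipolar cycloaddition of an azomethine ylide to an alkene.

How high should the barrier stand? The forecaster reasoned that the acetyl group should draw electron density out of the ylide and leave it less nucleophilic. The forecaster judged that the two methyl groups on the alkene would offer no strong frontier-orbital match. It expected a barrier above that of the simplest ylide with ethylene, but it also expected the ylide to stay a reactive dipole. Two pi bonds traded for two carbon-carbon sigma bonds should make the reaction energy negative. The forecaster expected the lost acetyl conjugation to take some of that back.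

In what follows, unless the sentence names something else, read every energy as electronic energy at ωB97M-V/def2-TZVP on geometries from B3LYP-D3(BJ)/def2-SVP in the gas phase and every barrier as measured from the separated molecules. The calculation arrives at an 8.1 kcal/mol barrier above the separated molecules, in electronic energy at ωB97M-V/def2-TZVP//B3LYP-D3(BJ)/def2-SVP in the gas phase. The blind forecast of 15.0 kcal/mol for the barrier in electronic energy above the separated molecules at ωB97M-V/def2-TZVP//B3LYP-D3(BJ)/def2-SVP in the gas phase proved 6.9 kcal/mol too high.

The first correction brings in zero-point energy and gives a 9.8 kcal/mol barrier above the separated molecules, in electronic energy with zero-point energy at ωB97M-V/def2-TZVP//B3LYP-D3(BJ)/def2-SVP in the gas phase. Enthalpy comes next, with a 9.1 kcal/mol barrier above the separated molecules, in enthalpy at ωB97M-V/def2-TZVP//B3LYP-D3(BJ)/def2-SVP in the gas phase. The free energy of activation is the difference in Gibbs free energy between the saddle point and the separated molecules at a given temperature and standard state, the quantity that enters the rate constant of transition state theory. For the same saddle point, the first such value is a 22.4 kcal/mol barrier above the separated molecules, in free energy (harmonic, 1 atm) at ωB97M-V/def2-TZVP//B3LYP-D3(BJ)/def2-SVP in the gas phase. Treating the low modes differently gives a 22.8 kcal/mol barrier above the separated molecules, in free energy (low modes after Grimme, 1 atm) at ωB97M-V/def2-TZVP//B3LYP-D3(BJ)/def2-SVP in the gas phase. Changing the standard state gives a 20.5 kcal/mol barrier above the separated molecules, in free energy (harmonic, 1 M) at ωB97M-V/def2-TZVP//B3LYP-D3(BJ)/def2-SVP in the gas phase. With both changes in place, the step has a 20.9 kcal/mol barrier above the separated molecules, in free energy (low modes after Grimme, 1 M) at ωB97M-V/def2-TZVP//B3LYP-D3(BJ)/def2-SVP in the gas phase.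

The geometries now stay fixed while the method changes. One set of structures, the saddle point and the minima on both sides as optimised at B3LYP-D3(BJ)/def2-SVP, gives a barrier in electronic energy above the separated molecules in the gas phase of 3.9 kcal/mol at B3LYP-D3(BJ)/def2-SVP, 3.1 kcal/mol at B3LYP-D3(BJ)/6-31G(d), 8.4 kcal/mol at M06-2X/def2-TZVP, 2.7 kcal/mol at PBE0-D3(BJ)/def2-SVP and 8.1 kcal/mol at ωB97M-V/def2-TZVP. Taking the alternatives in turn, set against B3LYP-D3(BJ)/def2-SVP, B3LYP-D3(BJ)/6-31G(d)//B3LYP-D3(BJ)/def2-SVP moves the barrier, counted from the separated molecules, by 0.8 kcal/mol: the two values count as about the same; both barriers are in electronic energy in the gas phase. Next, set against B3LYP-D3(BJ)/def2-SVP, M06-2X/def2-TZVP//B3LYP-D3(BJ)/def2-SVP raises the barrier, counted from the separated molecules, by 4.5 kcal/mol; both barriers are in electronic energy in the gas phase. Finally, set against B3LYP-D3(BJ)/def2-SVP, PBE0-D3(BJ)/def2-SVP//B3LYP-D3(BJ)/def2-SVP lowers the barrier, counted from the separated molecules, by 1.2 kcal/mol; both barriers are in electronic energy in the gas phase.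

Continuum solvent models come last, each as a shift. The barrier, counted from the separated molecules, rises by 2.5 kcal/mol on the way from the gas phase into a conductor-like polarizable continuum model of acetonitrile, at B3LYP-D3(BJ)/def2-SVP, in electronic energy, and the barrier, counted from the separated molecules, rises by 2.7 kcal/mol on the way from the gas phase into the SMD (solvation model based on density) continuum model of acetonitrile, at B3LYP-D3(BJ)/def2-SVP, in electronic energy. For the second solvent, the barrier, counted from the separated molecules, rises by 1.4 kcal/mol on the way from the gas phase into a conductor-like polarizable continuum model of toluene, at B3LYP-D3(BJ)/def2-SVP, in electronic energy, and the barrier, counted from the separated molecules, rises by 2.1 kcal/mol on the way from the gas phase into the SMD (solvation model based on density) continuum model of toluene, at B3LYP-D3(BJ)/def2-SVP, in electronic energy.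

Where does the step lead? The geometry's own level gives a -37.6 kcal/mol reaction energy between the minima at the two ends of the path, in electronic energy at B3LYP-D3(BJ)/def2-SVP in the gas phase. The path closes with a -45.8 kcal/mol reaction energy between the minima at the two ends of the path, in electronic energy at ωB97M-V/def2-TZVP//B3LYP-D3(BJ)/def2-SVP in the gas phase. The two sides show a -56.7 kcal/mol reaction energy between the separate, relaxed molecules of the two sides, in electronic energy at ωB97M-V/def2-TZVP//B3LYP-D3(BJ)/def2-SVP in the gas phase. The blind forecast of -42.0 kcal/mol for the reaction energy in electronic energy between the separate, relaxed molecules of the two sides at ωB97M-V/def2-TZVP//B3LYP-D3(BJ)/def2-SVP in the gas phase proved 14.7 kcal/mol too high.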